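What changes, atom by atom, when this alcohol hands two of its hydrogens to this aldehyde?

Read the groups off the drawing first, `[CH3:4][OH:5].C[C@H](c1ccc(Br)cc1)[CH:7]=[O:9]>>[CH2:4]=[O:5].C[C@H](c1ccc(Br)cc1)[CH2:7][OH:9]`: on the left, a hydroxyl group sits on C4, and the aldehyde carbon C7 sits next to a carbon that bears a methyl group, a hydrogen and a para-bromophenyl ring.

The step drawn here, read from left to right, is an uncatalysed transfer of two hydrogens from an alcohol to a carbonyl group.

The alcohol is methanol, `[CH3:4][OH:5]`. Its carbon C4 carries three hydrogens, one of which is H4, and its oxygen O5 carries H5. The aldehyde is `C[C@@H]([CH:7]=[O:9])c1ccc(Br)cc1`, where C7 has one hydrogen of its own and a double bond to O9. Now follow the two hydrogens. H4 passes from C4 to C7: the H4-C4 bond breaks and the H4-C7 bond forms. H5 passes from O5 to O9: the O5-H5 bond breaks and the H5-O9 bond forms. On the methanol side, C4-O5 rises to a double bond, which gives formaldehyde, `C=O`. On the other side, C7-O9 drops to a single bond, which gives the alcohol `C[C@@H](CO)c1ccc(Br)cc1`.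

Every barrier is taken from the separated molecules; the barriers told here are electronic energies, all at B3LYP-D3(BJ)/def2-SVP; the geometries are those optimised in the gas phase, and a solvent model enters by single-point energies on them. The barrier of this step is 21.1 kcal/mol in the gas phase, 23.1 kcal/mol in a conductor-like polarizable continuum model of acetonitrile: the change of medium shifts the barrier by +2.0 kcal/mol. Among the steps counted for the class, 249 in all, the shift of the barrier has +2.4 kcal/mol as its median and +1.7 kcal/mol to +3.0 kcal/mol as the span of eight in ten; this step is one of the counted; it lies within that span. With a further step of the class in view, the barrier in the gas phase plus 2.4 kcal/mol serves as the estimate of the one in the conductor-like model of acetonitrile, in most cases within 0.7 kcal/mol, the span's greatest distance from the median; the margin is on the shift alone, not on how true the continuum model is. Taking this step as the case, 21.1 kcal/mol plus 2.4 kcal/mol is 23.5 kcal/mol; computed in the conductor-like model of acetonitrile, the barrier is 23.1 kcal/mol, and that leaves 0.4 kcal/mol, inside the margin; the barrier in the gas phase, left as it is, lies 2.0 kcal/mol from the value computed in the conductor-like model of acetonitrile.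

How often such an estimate holds was counted on some computed cases of the class; for further cases it may hold less often.

This step's gas-phase barrier is better taken from ωB97M-V/def2-TZVP, which on the same geometries gives 30.5 kcal/mol.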